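Start with what sits on the reacting atoms. In the sulfine `CCOC(=O)/[C:4](C)=[S+:1]/[O-:5]`, carbon C4 carries a methyl group and an ethyl ester group, and a double bond joins it to S1. S1 carries the formal positive charge and holds O5, which carries the formal negative charge. In the alkyne `CC(=O)[C:6]#[CH:7]`, C6 bears an acetyl group and C7 bears a single hydrogen. The step as drawn is `CCOC(=O)/[C:4](C)=[S+:1]/[O-:5].CC(=O)[C:6]#[CH:7]>>CCOC(=O)[C@@:4]1(C)[S:1][O:5][C:6](C(C)=O)=[CH:7]1`.

The step drawn here, read from left to right, is a 1,3-dipolar cycloaddition of a sulfine (a thiocarbonyl oxide) to an alkyne. This sulfine has two forms, and this step starts from the one with the larger group on carbon across from the oxygen; its barrier and reaction energy count from that form alone.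

Reading the drawing, two bonds form, C4-C7 and O5-C6. The ester-bearing carbon C4 meets the hydrogen-bearing end of the alkyne, C7, and the oxygen O5 meets the acetyl-bearing end, C6. C4-S1 drops to a single bond. The triple bond between C6 and C7 is drawn as a double bond in the product ring, and C7 keeps its hydrogen. That ring has five atoms: C4, S1, O5, C6 and C7. S1 and O5 are both drawn neutral in the product. The methyl group and the ester group stay on C4, and the acetyl group stays on C6. Both carbonyl groups are drawn alike on the two sides of the arrow. The drawing leaves the timing open, and the path comes next.

Energies and bond orders enter from here on. What follows is electronic energy at B3LYP-D3(BJ)/def2-SVP in the gas phase, with each barrier counted from the complex of the two partners, wherever nothing else is named. Bond orders are Wiberg bond orders in the IAO basis.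

The atoms to watch are C4 with C7, and O5 with C6. Once 4% of the stretch of the path in which the bonds change lies behind, the electronic energy at B3LYP-D3(BJ)/def2-SVP in the gas phase has come to 12.8 kcal/mol above the complex of the two partners; C4-C7 measures 2.53 Å (bond order 0.08), O5-C6 measures 2.60 Å (0.05).

Where does the transition state lie? The transition state comes at 34% of the stretch of the path in which the bonds change. At this saddle point, read C4-C7 and O5-C6 again: once 34% of the stretch of the path in which the bonds change lies behind, the electronic energy at B3LYP-D3(BJ)/def2-SVP in the gas phase has come to 21.2 kcal/mol above the complex of the two partners; C4-C7 measures 2.07 Å (bond order 0.42), O5-C6 measures 2.31 Å (0.23).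

Which of the two new bonds has come further there? C4-C7 is further along than O5-C6 at the transition state. How far along is this transition state as a whole? The two forming bonds have made 32% of their change in bond order at the transition state, on average: by that measure (under 40% early, over 60% late) it is early; where it lies on the way, in per cent of the stretch, is another measure.

How high is the climb? The calculation gives a 21.2 kcal/mol barrier in electronic energy above the complex of the two partners at B3LYP-D3(BJ)/def2-SVP in the gas phase. Beside it stands a 27.6 kcal/mol barrier in electronic energy above the complex of the two partners at ωB97M-V/def2-TZVP//B3LYP-D3(BJ)/def2-SVP in the gas phase.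

Do C4-C7 and O5-C6 change together or one after the other? Along the path C4-C7 changes before O5-C6. C4-C7 reaches half of its change at 39% of the stretch of the path in which the bonds change, and O5-C6 reaches half of its change at 61% of that stretch. Along the path the bonds change in one stage.

The point at 34% of the stretch of the path in which the bonds change is not the path's end: its energy stands 73.4 kcal/mol above the minimum at the product end of the path. Over the whole step, the computed path has a reaction energy of -52.2 kcal/mol in electronic energy between the minima at the two ends of the path at B3LYP-D3(BJ)/def2-SVP in the gas phase. Oxidised sulfur needs a larger basis than def2-SVP. This step's reaction energy is better taken from ωB97M-V/def2-TZVP, which on the same geometries gives -45.7 kcal/mol.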